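`C/[C:7]([O:2][C:1](C)=O)=[CH:8]\C`

The bonds that change lie in a ring of four atoms: C1, O2, C7 and C8. In the reactant `C/[C:7]([O:2][C:1](C)=O)=[CH:8]\C` the acetyl carbon C1 is bonded to the oxygen O2, O2 is bonded to C7, and C7 is joined to C8 by a double bond. C1 carries a methyl group and a carbonyl oxygen that takes no part in the ring; C7 and C8 each carry a methyl group, and C8 bears one hydrogen as well. In the product `C[C:7](=[O:2])[CH:8](C)[C:1](C)=O` the acetyl group stands on carbon. Setting the two drawings side by side gives the list of changes. C1-O2 breaks. C8-C1 forms. C8-C7 drops to a single bond. C7-O2 rises to a double bond. The acetyl group thus exchanges oxygen for carbon as its partner, and an enol ester is set against a diketone with two acetyl groups on one carbon.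

What do the drawings leave open? They do not say how long the two decisive contacts are at the saddle point, how much of each bond is present there, or where charge sits on the acetyl carbon and the two atoms between which it is shared.

On geometry, the calculation gives lengths of 1.78 Å for C1-O2 and 2.08 Å for C8-C1 at the transition state. For what lies behind these distances a convention is needed: by bond order is meant the Wiberg bond order in the IAO basis, by charge the IAO charge, at B3LYP-D3(BJ)/def2-SVP on the data set's geometries. The calculation then gives C1-O2 with a bond order of 0.48 at the transition state and C8-C1 with a bond order of 0.40. On how much of each change is made: C1-O2 has made 55% of its change in bond order, and C8-C1 has made 42% of its change in bond order. The two bonds of the ring that are kept on both sides come out as C8-C7 with a bond order of 1.32 and C7-O2 with a bond order of 1.40. How is the charge spread over the acetyl carbon and the two atoms that hold it? The calculation finds 0.46 e on C1, -0.40 e on O2 and -0.30 e on C8. As to which side the saddle point looks like, on average the two forming and breaking bonds stand at 49% of their change in bond order, and the transition state is central.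

How high does a four-membered arrangement of this kind stand above the reactant? Before any energy is quoted its convention must be fixed: what follows is electronic energy at B3LYP-D3/TZVP in the gas phase wherever nothing else is named, with each barrier counted from the reactant as the data set optimised it on its own. The RGD1 data set reports no path followed from this saddle point at a DFT level; it assigned the saddle point to this reaction with a trained classifier; the energies, at B3LYP-D3/TZVP, are the set's own, and the bond orders and charges are ours, at B3LYP-D3(BJ)/def2-SVP on the set's geometries. The data set lists this step in the opposite direction: the side told here as the reactant is the one that it lists as the product, and the barrier told here is counted from the data set's own energies of the saddle point and of that side. With these limits on what is shown, the calculation gives a 44.1 kcal/mol barrier in electronic energy at B3LYP-D3/TZVP in the gas phase (above the reactant as the data set optimised it on its own). How do the enol ester and the diketone compare? The calculation gives a reaction energy in electronic energy at B3LYP-D3/TZVP in the gas phase (between the molecules of the two sides, each as the data set optimised it on its own) that comes to -4.7 kcal/mol. For the way back, from carbon to oxygen, it gives a reverse barrier in electronic energy at B3LYP-D3/TZVP in the gas phase (above the product as the data set optimised it on its own) that comes to 48.8 kcal/mol.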